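`C[CH:7](C)/[N:1]=[C:2](/N)[OH:9]`

I trace the ring in which the bonds change: H7, C7, N1, C2, O9, H9, and back to H7. At the saddle point these reacting atoms form a ring of six atoms. I fix that before anything else.

The reactant is `C[CH:7](C)/[N:1]=[C:2](/N)[OH:9]`. C7 carries two methyl groups and H7, and it is bonded to N1. N1 is doubly bonded to C2. C2 carries an amino group and O9, and O9 holds H9. The two hydrogens sit at the two ends of the chain. The products are `C[C:7](C)=[N:1][C:2](N)=[O:9]` and `[H][H]`.

Now I go bond by bond. C7-H7 breaks. O9-H9 breaks. H9-H7 forms, and that is the dihydrogen that leaves. Along the chain the double bonds shift by one place. C7-N1 rises to a double bond. C2-N1 drops to a single bond. C2-O9 rises to a double bond. Two bonds break and one bond forms. The amino group and the methyl groups stay as they are. That settles the step.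

The saddle point and the minima on both sides of it were optimised at B3LYP-D3(BJ)/def2-SVP in the gas phase. Every other level is a single point on those geometries.

What is open? How high is the barrier at the level of the geometries? What do the other two levels give for it? What does the reaction cost from end to end? How large is each shift?

I need a convention before any energy: unless something else is named, an energy here is an electronic energy at B3LYP-D3(BJ)/def2-SVP in the gas phase, and a barrier is counted from the minimum at the reactant end of the path.

Barriers come next, and on the geometries optimised at B3LYP-D3(BJ)/def2-SVP, the saddle point's and those of the minima on both sides, the barrier in electronic energy above the minimum at the reactant end of the path in the gas phase comes to 38.8 kcal/mol at B3LYP-D3(BJ)/def2-SVP, 47.3 kcal/mol at M06-2X/def2-TZVP and 45.6 kcal/mol at ωB97M-V/def2-TZVP.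

Then the two ends of the path. At the level of the geometries I find an 11.0 kcal/mol reaction energy in electronic energy between the minima at the two ends of the path at B3LYP-D3(BJ)/def2-SVP in the gas phase. The next level gives a 14.0 kcal/mol reaction energy in electronic energy between the minima at the two ends of the path at M06-2X/def2-TZVP//B3LYP-D3(BJ)/def2-SVP in the gas phase. The third level gives a 13.0 kcal/mol reaction energy in electronic energy between the minima at the two ends of the path at ωB97M-V/def2-TZVP//B3LYP-D3(BJ)/def2-SVP in the gas phase.

Now the shifts of the barrier, in the same order of levels. Going from B3LYP-D3(BJ)/def2-SVP to M06-2X/def2-TZVP//B3LYP-D3(BJ)/def2-SVP, in electronic energy in the gas phase, raises the barrier, counted from the minimum at the reactant end of the path, by 8.5 kcal/mol. Going from B3LYP-D3(BJ)/def2-SVP to ωB97M-V/def2-TZVP//B3LYP-D3(BJ)/def2-SVP, in electronic energy in the gas phase, raises the barrier, counted from the minimum at the reactant end of the path, by 6.8 kcal/mol.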